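In `Cl[C:1]#[N+:8][N-:9]c1ccccc1` a chlorine atom sits on C1 and a phenyl ring sits on N9, with N8 as the middle atom of the chain of three. C1 is triple-bonded to N8, N8 carries a positive formal charge, and N9 carries a negative formal charge. Chlorine is the only substituent on C1. In `CO[CH:7]=[CH2:6]` a methoxy group sits on C7, and C6 is the methylene end of the carbon-carbon double bond. The atoms that have to find new partners are therefore the two ends of the chain, C1 and N9, and the two carbons of the double bond, C7 and C6.

The drawn product `CO[C@H:7]1[C:1](Cl)=[N:8][N:9](c2ccccc2)[CH2:6]1` shows which end meets which carbon. C1 is now bonded to C7, the carbon bearing the methoxy group, and N9 is bonded to C6, the methylene carbon. Two bonds form in the same step, C1-C7 and N9-C6. C1-N8 drops to a double bond, and C7-C6 drops to a single bond. The chlorine, the phenyl ring and the methoxy group stay on the atoms that carried them. The product contains a ring of five atoms, running from C7 through C1, N8, N9 and C6 back to C7, and the two nitrogens are neighbours in it. Neither nitrogen carries a formal charge as drawn. N9 now has three neighbours: the phenyl ring, N8 and C6. C7 carries hydrogen, the methoxy group, C1 and C6, and it is drawn with one defined configuration. At the saddle point the reacting atoms C1, N8, N9, C6 and C7 form a ring of five atoms.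

No structure was relaxed in a solvent: each number there rests on single points at the gas-phase geometries and is set against the gas phase; energies are electronic, at B3LYP-D3(BJ)/def2-SVP, the barrier counted from the complex of the two partners; 0.5 kcal/mol or less counts as about the same. The calculation gives this step a barrier of 8.5 kcal/mol in the gas phase. For acetonitrile, the conductor-like model raises the barrier by 0.5 kcal/mol; SMD raises it by 0.1 kcal/mol: both count as about the same as in the gas phase. C6 remains a methylene carbon on both sides of the arrow, with N9 as its new neighbour. For toluene, the conductor-like model raises the barrier by 0.3 kcal/mol; SMD lowers it by 0.2 kcal/mol: both count as about the same as in the gas phase. Acetonitrile and toluene leave the barrier about where the other does, 0.2 kcal/mol apart, both in the conductor-like model. By charge is meant the IAO charge. The labelled atoms are C1 and N9 at the ends of the chain, N8 at its middle, and C7 and C6 of the double bond: C1-C7 and N9-C6 form, C1-N8 drops to a double bond and C7-C6 drops to a single bond. The labelled atoms bear 0.22 e less charge, whatever its sign, at the transition state than at the reactant end of the path. Take 100 steps computed alike whose labelled atoms bear over 0.10 e less charge, signs aside, at the transition state: acetonitrile in the conductor-like model lowers the barrier in 31 of them, leaves it about the same in 36 and raises it in 33; this step is among the 36 with about the same barrier; in SMD acetonitrile leaves this step's barrier about the same.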